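Student: How high is the barrier when these two molecules join into a ring, and what does the transition state look like?

Tutor: Let me begin with what a forecaster thought who had only the drawings and no number. The forecaster pictured a single step in which the dipole would add across the alkene. The forecaster reasoned that the two cyano groups should make the alkene a strong acceptor, and that its acceptor orbital should sit mainly on the methylene carbon. The forecaster thought that the dipole would be a good donor in spite of its ester group, and that its donor orbital should be largest at the carbon end. The carbon-carbon contact was therefore expected to be the shorter of the two at the transition state. The contact from nitrogen to the carbon with the two cyano groups was expected to stay longer. As to the energy, the forecaster argued that a small donor-acceptor gap and a small reorganisation of the molecules should keep the barrier low, though it should still lie above the separated molecules. The forecaster inferred that the change of pi bonds into sigma bonds should release much energy, and that the transition state should accordingly come early on the path.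

Now the structures themselves, and the names we shall use. In what comes next, partner A is `C[N-:4][N+:9]#[C:6]C(=O)OC`, which bears N4, C6 and N9, and partner B is `[CH2:5]=[C:7](C#N)C#N`, which bears C5 and C7. The whole change is `COC(=O)[C:6]#[N+:9][N-:4]C.N#C[C:7](C#N)=[CH2:5]>>COC(=O)[C:6]1=[N:9][N:4](C)[C:7](C#N)(C#N)[CH2:5]1`. In partner A the ester group stands on C6, and the methyl group stands on N4, which carries the formal negative charge; N9 between them carries the positive one. In partner B both cyano groups stand on C7, and C5 is the methylene end. Two bonds form, C6-C5 and N4-C7. With them the product `COC(=O)[C:6]1=[N:9][N:4](C)[C:7](C#N)(C#N)[CH2:5]1` has a ring of five atoms, in which C5-C7 drops to a single bond and C6-N9 drops from a triple to a double bond.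

Let us ask where the two ends stand when the system passes its highest point. The optimised saddle point has a C6-C5 distance of 2.24 Å at the transition state. On that distance, the forecast of 2.15 Å for C6-C5 was 0.09 Å too short, which counts as a hit. Once the ring is closed the same pair of atoms shows a C6-C5 distance of 1.51 Å at the product end of the path. The other contact is the one from the methyl-bearing nitrogen, and at the saddle point the geometry has an N4-C7 distance of 2.78 Å at the transition state. The forecast of 2.65 Å for N4-C7 was 0.13 Å too short, which counts as a hit. In the finished ring one finds an N4-C7 distance of 1.48 Å at the product end of the path.

A distance tells where the atoms are; how much bonding there is between them is a separate question. A word on the measures: the bond orders are of Wiberg's kind, in the IAO basis and the charges are IAO charges, at B3LYP-D3(BJ)/def2-SVP. By that measure C6-C5 has covered 23% of the way to its product bond order at the transition state, and N4-C7 has covered 7% of the way to its product bond order. For the pair, the two forming bonds have made 15% of their change in bond order on average. Regarding the place of the saddle point on the path, the blind forecast that the transition state would be early holds: the transition state is early.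

Electrons also move between the molecules, for partner A has given up 0.18 e of charge at the transition state. The orbitals give the background to this direction: the gap from the HOMO of partner A to the LUMO of partner B at B3LYP-D3(BJ)/def2-SVP, 3.5 eV, is smaller than the gap from the HOMO of partner B to the LUMO of partner A at B3LYP-D3(BJ)/def2-SVP, 7.4 eV.

That leaves your question about the height. The convention comes before any energy: what follows is electronic energy at ωB97M-V/def2-TZVP on geometries from B3LYP-D3(BJ)/def2-SVP in the gas phase wherever nothing else is named, with each barrier counted from the separated molecules. The far end of the path is described by a reaction energy of -66.2 kcal/mol in electronic energy between the separate, relaxed molecules of the two sides at ωB97M-V/def2-TZVP//B3LYP-D3(BJ)/def2-SVP in the gas phase. At the level of the geometries the height can be taken apart, and the 5.7 kcal/mol of electronic energy to distort partner A, the 2.4 kcal/mol of electronic energy to distort partner B and the electronic interaction energy of -16.1 kcal/mol between them add up to the barrier of -8.0 kcal/mol in electronic energy above the separated molecules at B3LYP-D3(BJ)/def2-SVP in the gas phase. With the energy refined on the same geometries, the calculation arrives at a barrier in electronic energy above the separated molecules at ωB97M-V/def2-TZVP//B3LYP-D3(BJ)/def2-SVP in the gas phase that comes to -2.5 kcal/mol. For this last quantity, the blind forecast of 6.0 kcal/mol for the barrier in electronic energy above the separated molecules at ωB97M-V/def2-TZVP//B3LYP-D3(BJ)/def2-SVP in the gas phase was 8.5 kcal/mol too high.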